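Bonds to make in `C[C:2](=[CH2:1])/[CH:5]=[CH:9]/Cl.N#C[C:6]#[CH:4]>>C[C:2]1=[CH:5][C@H:9](Cl)[C:6](C#N)=[CH:4][CH2:1]1`: C1-C4 and C9-C6 are the new bonds, and no pair of atoms comes apart. As drawn, from left to right, this step is a Diels-Alder reaction with an alkyne as the dienophile. The diene `[CH2:1]=[C:2](C)/[CH:5]=[CH:9]/Cl` is a chain of four carbons in the order C1, C2, C5, C9, with double bonds at C1-C2 and C5-C9. C1 is a methylene end, C2 bears a methyl group, C5 a hydrogen, and C9 a hydrogen and a chlorine, the chlorine drawn trans to C2 across C5-C9. The alkyne `[CH:4]#[C:6]C#N` is a nitrile: C4 carries a hydrogen and C6 carries the cyano group. The new bond C9-C6 links the chlorine-bearing carbon to the cyano-bearing carbon, and the new bond C1-C4 links the methylene end to the alkyne carbon with the hydrogen. The product `C[C:2]1=[CH:5][C@H:9](Cl)[C:6](C#N)=[CH:4][CH2:1]1` is a ring of six carbons with two double bonds. C1-C2 drops to a single bond, C5-C9 drops to a single bond, and C2-C5 rises to a double bond. C4-C6, triple in the alkyne, is double in the ring. C9 carries hydrogen, chlorine, C5 and C6, four different substituents, and the product is drawn with one configuration there. The geometries come from B3LYP-D3(BJ)/def2-SVP and stay the same at both levels; the comparison is of electronic energies in the gas phase; reaction energies are differences between the separate, relaxed molecules of the two sides. From B3LYP-D3(BJ)/def2-SVP to B3LYP-D3(BJ)/def2-TZVP this step's reaction energy goes from -68.3 kcal/mol to -61.9 kcal/mol; that is a shift of +6.4 kcal/mol. For this class (121 counted steps), the shift has a median of +5.7 kcal/mol, eight of ten from +4.9 kcal/mol to +8.3 kcal/mol; among those counted, this step lies inside that span. For a further step of this class, add 5.7 kcal/mol to its reaction energy at B3LYP-D3(BJ)/def2-SVP to estimate the one at B3LYP-D3(BJ)/def2-TZVP; the margin is 2.6 kcal/mol (how far the span above reaches from its median); the margin is on the shift between the two levels alone, not on how accurate either level is. On this step: -68.3 kcal/mol plus 5.7 kcal/mol gives -62.6 kcal/mol, against -61.9 kcal/mol at B3LYP-D3(BJ)/def2-TZVP, a gap of 0.7 kcal/mol, inside the margin.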